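How high is the barrier of the step `C[C-:5]([CH:9]=[CH2:8])[N+:4]#[C:3]c1ccco1>>C[C:5]1=[CH:9][CH2:8][C:3](c2ccco2)=[N:4]1` at each of four levels of theory, and what is its reaction energy at each?

In the reactant, C3 carries the furan ring and is triply bonded to N4, which bears the formal positive charge. N4 is bonded to C5, which bears the formal negative charge, a methyl group and a vinyl group. C9 is the inner carbon of that vinyl group, and C8 is its methylene end. The drawn product holds a five-membered ring. To reach it, C3-C8 forms, C3-N4 drops to a double bond, C5-C9 rises to a double bond and C9-C8 drops to a single bond. The furan ring and the methyl group stand beside these changes, attached to C3 and C5.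

As drawn, from left to right, this step is a 1,5-electrocyclisation of a C-vinyl nitrile ylide.

The saddle point and the minima on both sides were optimised at B3LYP-D3(BJ)/def2-SVP, and every other level is a single point on those geometries. How high is the saddle point above the reactant, and how much energy separates the reactant from the product? Energies are given in electronic energy at B3LYP-D3(BJ)/def2-SVP in the gas phase and a barrier is counted from the reactant at its lowest located minimum, unless something else is named. For the climb to the saddle point, the calculation gives a 12.4 kcal/mol barrier at B3LYP-D3(BJ)/def2-SVP in the gas phase, in electronic energy, above the reactant at its lowest located minimum. The whole step carries a reaction energy of -42.1 kcal/mol at B3LYP-D3(BJ)/def2-SVP in the gas phase, in electronic energy, between the reactant and the product, each at its lowest located minimum.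

Three single points remain, and at each the questions are the same: what barrier, what reaction energy, and how far does the barrier shift?

The first single point keeps the basis set of the optimisation. Here the step has a 13.8 kcal/mol barrier at B3LYP/def2-SVP//B3LYP-D3(BJ)/def2-SVP in the gas phase, in electronic energy, above the reactant at its lowest located minimum. Its energy change is a reaction energy of -40.9 kcal/mol at B3LYP/def2-SVP//B3LYP-D3(BJ)/def2-SVP in the gas phase, in electronic energy, between the reactant and the product, each at its lowest located minimum. From B3LYP-D3(BJ)/def2-SVP to B3LYP/def2-SVP//B3LYP-D3(BJ)/def2-SVP the barrier, counted from the reactant at its lowest located minimum, rises by 1.4 kcal/mol; both barriers are in electronic energy in the gas phase.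

The second single point uses another functional on the same basis set. This one places the saddle point at a 12.1 kcal/mol barrier at ωB97X-D/def2-SVP//B3LYP-D3(BJ)/def2-SVP in the gas phase, in electronic energy, above the reactant at its lowest located minimum. For the whole step it has a reaction energy of -49.7 kcal/mol at ωB97X-D/def2-SVP//B3LYP-D3(BJ)/def2-SVP in the gas phase, in electronic energy, between the reactant and the product, each at its lowest located minimum. From B3LYP-D3(BJ)/def2-SVP to ωB97X-D/def2-SVP//B3LYP-D3(BJ)/def2-SVP the barrier, counted from the reactant at its lowest located minimum, moves by 0.3 kcal/mol: the two values count as about the same; both barriers are in electronic energy in the gas phase.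

The third single point keeps the functional of the optimisation and changes the basis set. There the step has an 11.6 kcal/mol barrier at B3LYP-D3(BJ)/def2-TZVP//B3LYP-D3(BJ)/def2-SVP in the gas phase, in electronic energy, above the reactant at its lowest located minimum. Its energy change is a reaction energy of -40.6 kcal/mol at B3LYP-D3(BJ)/def2-TZVP//B3LYP-D3(BJ)/def2-SVP in the gas phase, in electronic energy, between the reactant and the product, each at its lowest located minimum. From B3LYP-D3(BJ)/def2-SVP to B3LYP-D3(BJ)/def2-TZVP//B3LYP-D3(BJ)/def2-SVP the barrier, counted from the reactant at its lowest located minimum, moves by 0.8 kcal/mol: the two values count as about the same; both barriers are in electronic energy in the gas phase. Outside that comparison, ωB97M-V/def2-TZVP, which benchmarks usually find more accurate, gives this step a reaction energy of -50.3 kcal/mol on the same geometries. ωB97M-V/def2-TZVP also gives this step a barrier of 9.6 kcal/mol, though there it is not clearly the better level.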